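The reactant `O=[C:4]1CO[CH2:2][CH2:8]1` is a ring of five atoms as drawn. C4 is the carbonyl carbon. On one side it carries the methylene group C8, on the other a methylene group that leads on to the ring oxygen. C2 is bonded to that same oxygen, to C8 and to the hydrogen H2.

What must happen to reach `O=[CH:4]CO[CH:2]=[CH2:8]`? H2 has to leave C2 and arrive at C4, so C2-H2 breaks and C4-H2 forms. C4-C8 breaks, which opens the ring, and C8-C2 rises to a double bond. The product is an open chain with an aldehyde group at C4 and a vinyl ether end at C2 and C8.

How are these changes arranged at the saddle point? There the reacting atoms C4, C8, C2 and H2 form a ring of four atoms. The saddle point and the minima on both sides of it were optimised at B3LYP-D3(BJ)/def2-SVP, and every other level named below is a single point on those structures.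

How high is the barrier at the level of the optimisation? A convention comes before any energy: what follows is electronic energy at B3LYP-D3(BJ)/def2-SVP in the gas phase wherever nothing else is named, with each barrier counted from the minimum at the reactant end of the path. For this hydrogen shift with ring opening the calculation finds a 77.4 kcal/mol barrier in electronic energy above the minimum at the reactant end of the path at B3LYP-D3(BJ)/def2-SVP in the gas phase. The open chain lies at a reaction energy of 19.5 kcal/mol in electronic energy between the minima at the two ends of the path at B3LYP-D3(BJ)/def2-SVP in the gas phase.

What does the level with the same name but no dispersion term give? The single points yield a 77.6 kcal/mol barrier in electronic energy above the minimum at the reactant end of the path at B3LYP/def2-SVP//B3LYP-D3(BJ)/def2-SVP in the gas phase. As for the shift, in electronic energy in the gas phase, the change from B3LYP-D3(BJ)/def2-SVP to B3LYP/def2-SVP//B3LYP-D3(BJ)/def2-SVP moves the barrier, counted from the minimum at the reactant end of the path, by 0.2 kcal/mol, which counts as about the same. Between the two minima this level has a reaction energy of 19.3 kcal/mol in electronic energy between the minima at the two ends of the path at B3LYP/def2-SVP//B3LYP-D3(BJ)/def2-SVP in the gas phase.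

What remains is the level that differs in both parts of its name. Its single points come to an 82.7 kcal/mol barrier in electronic energy above the minimum at the reactant end of the path at M06-2X/def2-TZVP//B3LYP-D3(BJ)/def2-SVP in the gas phase, and between the two ends of the path they leave a reaction energy of 19.8 kcal/mol in electronic energy between the minima at the two ends of the path at M06-2X/def2-TZVP//B3LYP-D3(BJ)/def2-SVP in the gas phase. Set against the level of the optimisation, in electronic energy in the gas phase, the change from B3LYP-D3(BJ)/def2-SVP to M06-2X/def2-TZVP//B3LYP-D3(BJ)/def2-SVP raises the barrier, counted from the minimum at the reactant end of the path, by 5.2 kcal/mol.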